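`CC(=O)N[CH2:2][CH2:1][Se@@:8](C)=[O:4]>>CC(=O)N[CH:2]=[CH2:1].C[Se:8][OH:4]`

`COC(OC)[CH2:2][CH2:1][Se@:8](C)=[O:4]>>COC(OC)[CH:2]=[CH2:1].C[Se:8][OH:4]`

The pair shown is made of two reactions of a single class: from left to right as drawn, a selenoxide syn elimination each time.

The acetamido member and the dimethoxymethyl member share the same reacting atoms, and each has one molecule on the left-hand side and two on the right-hand side. On the left-hand side, C2 carries H2 and is bonded to C1, a methylene carbon; C1 is bonded to Se8, which bears a methyl group and a doubly bonded oxygen, O4. On the right-hand side stand an alkene, which holds C2 and C1, and a small selenium compound, in which Se8 keeps its methyl group and is singly bonded to O4, and O4 carries the former H2. In both reactions H2-C2 breaks, C1-Se8 breaks, H2-O4 forms and C2-C1 rises to a double bond. The selenium-oxygen link drops to a single bond. The one group that changes is the substituent on C2. In the acetamido member it is the acetamido group, attached through its nitrogen; in the dimethoxymethyl member it is the dimethoxymethyl group, attached through a carbon bearing two methoxy groups. On both sides of each reaction this group stands directly on C2, an atom whose bonds change: a saturated carbon on the left-hand side, an alkene carbon on the right-hand side.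

A difference of 1.0 kcal/mol or less is too close to call; above that, the lower reaction energy is the more negative or less positive one; the four reaction energies are electronic energies, computed at B3LYP-D3(BJ)/def2-SVP; the same structures, those optimised in the gas phase, are used in both media; right-hand side less left-hand side, taken between the separate, relaxed molecules of the two sides: that is either member's reaction energy. In the gas phase the acetamido member shows a reaction energy of 0.1 kcal/mol, the dimethoxymethyl member one of 5.7 kcal/mol: the acetamido member is lower in reaction energy by 5.6 kcal/mol. Taken in a conductor-like polarizable continuum model of toluene, the reaction energy is 0.1 kcal/mol in the acetamido member's case and 6.0 kcal/mol in the dimethoxymethyl member's: a difference of 5.9 kcal/mol, and the acetamido member lies lower. Run the dimethoxymethyl member's reaction forwards and the acetamido member's backwards, on paper: the energy of that exchange is the dimethoxymethyl member's reaction energy less the acetamido member's. From the gas phase to the conductor-like model of toluene, 0.0 kcal/mol is the shift of the acetamido member's reaction energy and +0.3 kcal/mol that of the dimethoxymethyl member's: the difference goes from +5.6 kcal/mol to +5.9 kcal/mol, a change of 0.3 kcal/mol. From 61 reactions of this class 56 pairs were formed and counted: 0.5 kcal/mol is the median size of a difference's change, 0.4 kcal/mol that of a reaction energy's shift; in eight pairs out of ten the change is 0.9 kcal/mol or less; 41 pairs can be ranked in the gas phase, and in the conductor-like model of toluene the ranking is unchanged in 39, reversed in none and lost, as too close, in 2; this pair is part of that count. For a pair of the class that was not counted, the difference in the conductor-like model of toluene can be put equal to the one in the gas phase, a rule that is off by 0.9 kcal/mol or less eight times out of ten; in 39 of the 41 ranked pairs the lower member stays the same; here the difference is no steadier than a single reaction energy, whose median shift is 0.4 kcal/mol against 0.5 kcal/mol; the accuracy of the continuum model is not what these counts test. This pair's own difference changes by 0.3 kcal/mol between the two settings, within the rule's 0.9 kcal/mol; and the acetamido member keeps the lower reaction energy from the gas phase to the conductor-like model of toluene.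

How often such an estimate holds was counted on some computed cases of the class; for further cases it may hold less often.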